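`C[C:4]#[N+:7][CH2-:3].C[C:2](C1CCC1)=[CH2:6]>>C[C:4]1=[N:7][CH2:3][CH2:6][C@@:2]1(C)C1CCC1`

`C[C:4]#[N+:7][CH2-:3].COC(=O)C[C:2](C)=[CH2:6]>>COC(=O)C[C@@:2]1(C)[C:4](C)=[N:7][CH2:3][CH2:6]1`

Read from left to right, both reactions drawn here are of one class: each is a 1,3-dipolar cycloaddition of a nitrile ylide to an alkene.

The single change between the two structures lies on C2 of the alkene: the cyclobutyl member carries a cyclobutyl group there, and the (methoxycarbonyl)methyl member carries a (methoxycarbonyl)methyl group. The cyclobutyl group is a saturated ring of four carbon atoms; the (methoxycarbonyl)methyl group is a methylene unit bearing a methyl ester. The nitrile ylide is the same molecule in both members: C4 carries a methyl group and is triple-bonded to N7, which bears the formal positive charge, and N7 is bonded to C3, the methylene end with the formal negative charge. Each alkene has a terminal methylene, C6, double-bonded to C2, and C2 also holds a methyl group. Two bonds form in each member, C4-C2 and C3-C6, and C2-C6 drops to a single bond. The changed group stands on an atom that gains a bond. Each product is a five-membered ring holding one nitrogen atom and one carbon-nitrogen double bond. In that ring, C2 is a quaternary centre, bonded to C4, C6, the methyl group and the changed group.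

The barriers are given at B3LYP-D3(BJ)/def2-SVP, in the gas phase, all of them; both members' barriers are counted from the separated molecules; a gap is called only where it is larger than 1.0 kcal/mol; both kinds of energy rest on the geometries computed at B3LYP-D3(BJ)/def2-SVP, and the harmonic frequencies are computed there too; to get the zero-point-corrected energy, the harmonic vibrations' zero-point energy is added to the electronic energy.

In electronic energy one finds a barrier of 5.1 kcal/mol for the cyclobutyl member and of 2.0 kcal/mol for the (methoxycarbonyl)methyl member; the (methoxycarbonyl)methyl member's is the lower by 3.1 kcal/mol.

The cyclobutyl member's barrier stands at 6.0 kcal/mol and the (methoxycarbonyl)methyl member's at 3.2 kcal/mol in the zero-point-corrected energy: the two lie 2.8 kcal/mol apart, and the (methoxycarbonyl)methyl member has the lower barrier.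

The change from electronic energy to the zero-point-corrected energy moves the cyclobutyl member's barrier by +0.9 kcal/mol and the (methoxycarbonyl)methyl member's by +1.2 kcal/mol; taken as the (methoxycarbonyl)methyl member's barrier less the cyclobutyl member's, the gap is -3.1 kcal/mol in electronic energy and -2.8 kcal/mol in the zero-point-corrected energy, a move of 0.3 kcal/mol.

Across 35 counted pairs of 53 reactions in this class, the sizes of the moves have these medians: 1.3 kcal/mol for a barrier, 0.1 kcal/mol for a gap; for eight of ten gaps the move is 0.3 kcal/mol or less; the order that is called in electronic energy, in 23 pairs, stands in the zero-point-corrected energy in 23, is turned round in none and is too close to call in none; this pair is among those counted.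

When a further pair of the class is taken up, the gap in electronic energy stands for the gap in the zero-point-corrected energy, give or take 0.3 kcal/mol in eight cases of ten; a single barrier is another matter: its median move, 1.3 kcal/mol, is at least twice the gap's, 0.1 kcal/mol; how true the harmonic treatment is lies outside these numbers.

Here the gap moves by 0.3 kcal/mol, which is within the allowance of 0.3 kcal/mol; the pair's order holds: the (methoxycarbonyl)methyl member has the lower barrier in electronic energy and in the zero-point-corrected energy.

How often such an estimate holds was counted on some computed cases of the class; for further cases it may hold less often.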